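`O=c1o[cH:5][c:3](Cl)[cH:2][cH:7]1.CS[C:9]#[CH:6]>>CS[C:9]1=[CH:6][C@@H:7]2C(=O)O[C@H:5]1[C:3](Cl)=[CH:2]2`

`O=c1o[cH:5][c:3](Cl)[cH:2][cH:7]1.[CH:6]#[CH:9]>>O=C1O[C@H:5]2[C:3](Cl)=[CH:2][C@@H:7]1[CH:6]=[CH:9]2`

The two reactions shown share their class: either one, taken from left to right as drawn, is a Diels-Alder reaction of a 2-pyrone with an alkyne.

In the methylthio member and the hydrogen member alike, the left-hand side holds the same pyrone: a six-membered ring of the ring oxygen, C5, C3, C2, C7 and the carbonyl carbon, with chlorine on C3. Beside it stands an alkyne whose triple bond joins C6 and C9. The right-hand side of each reaction is one bicyclic molecule. Two new bonds form there, C7-C6 and C5-C9. They close a six-membered carbon ring of C7, C6, C9, C5, C3 and C2, and the carbonyl carbon and the ring oxygen form a bridge across it from C7 to C5. No two atoms bonded on the left-hand side are parted on the right-hand side. C6-C9, triple on the left-hand side, is double on the right-hand side. C7-C2 and C3-C5 drop to single bonds, and C2-C3 rises to a double bond. The one group that is changed stands on C9, an atom whose bonds change. In the methylthio member, the sulfur of the methylthio group is attached directly to C9 on both sides. In the hydrogen member, C9 carries hydrogen on both sides.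

A difference of 1.0 kcal/mol or less is too close to call; above that, the lower reaction energy is the more negative or less positive one; gas phase and electronic energy are common to the four reaction energies; reactants and products keep the structures optimised at B3LYP-D3(BJ)/def2-SVP, at whichever level their energy is computed; right-hand side less left-hand side, taken between the separate, relaxed molecules of the two sides: that is either member's reaction energy.

The methylthio member has a reaction energy of -42.5 kcal/mol at B3LYP-D3(BJ)/def2-SVP, the hydrogen member one of -40.8 kcal/mol, so that the methylthio member lies 1.7 kcal/mol lower.

For the reaction energy at B3LYP-D3(BJ)/def2-TZVP the calculation returns -36.0 kcal/mol for the methylthio member and -34.7 kcal/mol for the hydrogen member; the difference comes to 1.3 kcal/mol, and the lower value belongs to the methylthio member.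

On paper, the hydrogen member's reaction forwards and the methylthio member's backwards add up to an exchange, whose energy is the hydrogen member's reaction energy less the methylthio member's.

The methylthio member's reaction energy shifts by +6.5 kcal/mol between B3LYP-D3(BJ)/def2-SVP and B3LYP-D3(BJ)/def2-TZVP; the hydrogen member's shifts by +6.1 kcal/mol: the difference goes from +1.7 kcal/mol to +1.3 kcal/mol, a change of 0.4 kcal/mol.

For this class the count runs over 533 pairs, which draw on 315 reactions: a pair's difference changes by a median of 0.5 kcal/mol, against 7.0 kcal/mol for a reaction energy alone, both as sizes; in eight pairs out of ten the change is 1.0 kcal/mol or less; ranking is possible at B3LYP-D3(BJ)/def2-SVP for 414 pairs: at B3LYP-D3(BJ)/def2-TZVP the ranking comes out the same in 377, opposite in none, too close to call in 37; this pair is part of that count.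

For one more pair from the class, no correction is applied: the difference at B3LYP-D3(BJ)/def2-SVP is taken over at B3LYP-D3(BJ)/def2-TZVP, and eight times out of ten that misses by 1.0 kcal/mol or less; the lower member stays the lower in 377 of 414 pairs that can be ranked; for a single reaction energy the median shift is 7.0 kcal/mol, two times the difference's 0.5 kcal/mol or more; whether either level is right in itself, these counts do not say.

In this pair the difference changes by 0.4 kcal/mol, within the rule's 1.0 kcal/mol; the methylthio member stays the lower member, at B3LYP-D3(BJ)/def2-SVP and at B3LYP-D3(BJ)/def2-TZVP.

How often such an estimate holds was counted on some computed cases of the class; for further cases it may hold less often.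

With the geometries unchanged, a better level, ωB97M-V/def2-TZVP, gives reaction energies of -44.1 kcal/mol for the methylthio member and -42.4 kcal/mol for the hydrogen member.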